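Let us begin with what the forecaster could see, and what it could not. It had the two drawn structures, the list of bonds that change, the level, the medium and the question. It had no number from the calculation. You are now in the same position, so look at the reactant `c1coc(/[CH:4]=[CH:1]/[CH2:9][O:8][CH:2]=[CH2:7])n1` and the product `c1coc([C@@H:4]([CH2:7][CH:2]=[O:8])[CH:1]=[CH2:9])n1`.

What can you read off the drawing? An oxazole ring hangs on C4. From C4 a chain runs through C1 and C9 to O8, and on through C2 to the terminal carbon C7. In the product C7 is joined to C4, so C7-C4 forms. O8 and C9 are no longer joined, so O8-C9 breaks. C2-O8 rises to a double bond and becomes the aldehyde group, and C9-C1 rises to a double bond as the new vinyl group. C7-C2 drops to a single bond, and C1-C4 drops to a single bond as well. The six reacting atoms close a ring at the transition state, and the path asked about has the boat shape.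

Now the reasoning from the structures alone. The forecaster reasoned that the oxazole ring on C4 would stabilise the character developing there as the carbon-oxygen bond loosens. It expected this to bring the barrier down somewhat relative to an ether lacking such a group. The forecaster argued that the boat should cost extra energy against the chair, and that the barrier would end up raised again on that account. On the geometry, the forecaster thought that the breaking bond would be stretched past its resting length. It expected the forming carbon-carbon bond to stay the longer of the two. Where along the path would the saddle point sit? The forecaster judged that bond breaking and bond making should both be about midway, and that the transition state would therefore be balanced between the two sides.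

Turn to the optimised saddle point, which has a single imaginary frequency of 368i cm-1. Take the forming bond to start with. The structure shows a C7-C4 distance of 2.47 Å at the transition state. For this contact, the forecast of 2.35 Å for C7-C4 was 0.12 Å too short, which counts as a hit. For scale, the finished bond has a C7-C4 distance of 1.56 Å at the product end of the path.

And the carbon-oxygen bond? It starts from an O8-C9 distance of 1.42 Å at the reactant end of the path, and the saddle point has an O8-C9 distance of 2.05 Å at the transition state. The forecast of 2.20 Å for O8-C9 was 0.15 Å too long, which counts as a hit.

How far has each bond come? Distances alone do not tell you, so you need bond orders, and a word on what they mean: the charges are IAO charges and the bond orders are of Wiberg's kind, in the IAO basis, at B3LYP-D3(BJ)/def2-SVP. You find a bond order of 0.26 for C7-C4 at the transition state and a bond order of 0.33 for O8-C9. Counted as progress, C7-C4 has covered 27% of the way to its product bond order, while O8-C9 has covered 65% of the way to its product bond order. Set against the forecaster's guess that both would be about midway, bond making has come less far and bond breaking has gone further. The calculation also says that on average the two forming and breaking bonds stand at 46% of their change in bond order. As to the position of the saddle point on the path, the blind forecast that the transition state would be central holds: the transition state is central.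

What remains is the height of the climb. Before any energy you need the convention: the level is ωB97M-V/def2-TZVP//B3LYP-D3(BJ)/def2-SVP in the gas phase and the energies are given in electronic energy, unless something else is named; a barrier is counted from the reactant at its lowest located minimum. What lies at the far end? The aldehyde side is reached with a reaction energy in electronic energy between the separate, relaxed molecules of the two sides at ωB97M-V/def2-TZVP//B3LYP-D3(BJ)/def2-SVP in the gas phase that comes to -13.8 kcal/mol. How much does the choice of functional matter for the climb? On the geometry level itself you get a 32.1 kcal/mol barrier in electronic energy above the reactant at its lowest located minimum at B3LYP-D3(BJ)/def2-SVP in the gas phase. Another functional on the same structures yields a 40.8 kcal/mol barrier in electronic energy above the reactant at its lowest located minimum at M06-2X/def2-TZVP//B3LYP-D3(BJ)/def2-SVP in the gas phase. The reference value is a 39.1 kcal/mol barrier in electronic energy above the reactant at its lowest located minimum at ωB97M-V/def2-TZVP//B3LYP-D3(BJ)/def2-SVP in the gas phase. Set against that number, the blind forecast of 33.0 kcal/mol for the barrier in electronic energy above the reactant at its lowest located minimum at ωB97M-V/def2-TZVP//B3LYP-D3(BJ)/def2-SVP in the gas phase was 6.1 kcal/mol too low.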